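You asked what this step does, and the groups next to manganese come first. Here it is, a manganese hydride complex beside a bridged bicyclic ketone with a urea on its ring nitrogen and a chlorofluorophenyl group at the far end of that urea: `O=C(Nc1ccc(F)c(Cl)c1)N1C[C@@H]2C[C@H]1C[C:4]2=[O:8].[MnH:5]<-1<-2(<-[C-]#[O+])(<-[P:3](CC[NH:1]1CC[P:7]2(C)C)(C)C)<-[C-]#[O+]>>[Mn+:5]<-1<-2(<-[C-]#[O+])(<-[C-]#[O+])<-[P:7](C)(C)CC[NH:1]1CC[P:3]2(C)C.O=C(Nc1ccc(F)c(Cl)c1)N1C[C@@H]2C[C@H]1C[C@@H:4]2[O-:8]`. The ligands of Mn5 at the start include two carbon monoxide ligands and an amine pincer with two dimethylphosphino arms. Ethylene links join N1 to P3 and to P7, and H1 sits on N1. In the drawing an arrow marks a bond for which the ligand gives both electrons. On the other partner, C4 is the ketone carbon and carries O8.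

What happens here is a hydride transfer from manganese to a carbonyl carbon, which gives an ion pair. In the drawing C4-H5 forms while Mn5-H5 breaks. At the end of the drawing, O8 carries a negative charge and manganese a positive one. OrbMol v2 (a neural network potential) provided both geometries and energies.

The drawing leaves some matters open, and we can take them as questions. Do the partners begin apart? The two molecules form one complex at the start. What becomes of H1 on the amine? H1 stays on N1, and at the end it holds O8 in an ion pair, and its own move was not followed. Does H5 leave the metal entirely? It is not drawn, but at the end H5 is still held by Mn5 as well.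

Now take the shape along the path. No bond lengths are given for the start and the end, as too few were checked. At the transition state C4-H5 is 1.69 Å, and Mn5-H5 is 1.68 Å at the transition state. At the transition state O8···H1 measures 1.95 Å, and at the transition state N1-H1 is 1.03 Å. O8-C4 is 1.23 Å at the saddle. Around the metal, the pincer atoms read as follows. Mn5-N1 is 2.15 Å at the transition state, and Mn5-P3 is 2.24 Å in the transition state. Mn5-P7 is 2.26 Å at the saddle.

Then come the energies. OrbMol v2 was fitted to ωB97M-V/def2-TZVPD, and a small network trained at this level on similar steps corrected the electronic energies. Which spin state applies here? All three points were computed with paired spins, as a singlet. Barriers are counted from the first minimum, in gas-phase electronic energy. The hydride crosses a 5.6 kcal/mol barrier. The barrier starts from one arrangement and conformer of the partners, and a lower one may exist. The end lies at 0.3 kcal/mol against the start, which counts as level. Zero-point energy is missing from the electronic energies, and a hydrogen moves in this step. Just this one step of the cycle was computed.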